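Five reacting atoms make up the ring in which the bonds change at the saddle point of `C/[N+:9]([O-:1])=[CH:6]/C#N.C/[CH:4]=[N:2]/C>>C[N:9]1[O:1][C@H:4](C)[N:2](C)[C@@H:6]1C#N`: O1, N9, C6, N2 and C4, in that order round the ring. As drawn, from left to right, this step is a 1,3-dipolar cycloaddition of a nitrone to an imine.

What does the nitrone bring to that ring? Its N9 carries the formal positive charge and a methyl group, and its O1 carries the formal negative charge. N9 is double-bonded to C6, and C6 bears one hydrogen and the cyano group.

What does the imine bring? It brings a double bond between C4 and N2. C4 bears one hydrogen and a methyl group, and N2 bears a methyl group.

Which bonds change? Two bonds form: C6-N2 joins the carbon of the nitrone to the nitrogen of the imine, and O1-C4 joins the oxygen of the nitrone to the carbon of the imine. Within the partners, C6-N9 drops to a single bond and N2-C4 drops to a single bond.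

What is new in the product? It is a ring compound in which both formal charges are gone. C6 now bears N2, C4 now bears O1, and both carbons are stereocentres as drawn.

B3LYP-D3(BJ)/def2-SVP for energies, geometries and harmonic frequencies alike, ideal gases at 298.15 K and 1 atm each; in this class two molecules meet at the saddle point, and barriers count from the separated molecules.

Three terms lead from the electronic barrier to the free energy of activation: zero-point energy, thermal enthalpy, and minus the temperature times the entropy, each as a change.

The electronic barrier of this step, 11.4 kcal/mol, becomes 26.5 kcal/mol in free energy: the correction amounts to +15.1 kcal/mol.

At the saddle point the two partners travel and tumble as one body; the free motion that is lost shows in the entropy term, +14.2 kcal/mol by itself.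

64 of this class's steps give a median correction of +15.0 kcal/mol; their middle four fifths span +14.4 kcal/mol to +15.8 kcal/mol; the step told here lies inside that range.

With only the electronic barrier of a further step in hand: add 15.0 kcal/mol, keep 0.8 kcal/mol as margin; at least four of five counted steps lay inside.

The rule's answer for this step is 26.4 kcal/mol, the calculated barrier 26.5 kcal/mol; they part by 0.1 kcal/mol: inside the margin.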